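The question is through what kind of transition state `O=[S:3]1(=O)[CH2:5][CH:6]=[CH:9][C@H:7]1c1ccccc1Cl` loses sulfur dioxide, and how high the barrier to that loss stands.

The forecaster could see the structures, the bonds that change, the level and the medium, and it could see no number of the calculation. In the drawn reactant, S3 carries two oxygens and stands in a five-membered ring with C5, C6, C9 and C7. C5 is a methylene end, C7 bears the ortho-chlorophenyl ring, and C6 and C9 are joined by the ring double bond between them. C5-S3 and C7-S3 break, so the ring opens and sulfur dioxide leaves. C5-C6 and C9-C7 rise to double bonds, and C6-C9 drops to a single bond. C5 and C7 become the two ends of the open diene `C=C/C=C\c1ccccc1Cl`.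

The forecaster reasoned that both carbon-sulfur bonds would break in one motion. It assumed that sulfur would simply withdraw as C5 and C7 became trigonal. The forecaster argued that the aryl ring on C7 would spread out the character developing at that carbon. It concluded that C7-S3 would stretch further than C5-S3 at the transition state. The forecaster thought that two strong bonds would have to weaken before the new conjugation could pay that cost back. The aryl group on C7 should lower the barrier of a ring without that group. The forecaster pictured both bonds as well stretched at the saddle point and the diene as still short of planarity. It concluded that the transition state would be central.

The calculation starts from the closed ring with C5-S3 measuring 1.84 Å at the reactant end of the path and C7-S3 measuring 1.89 Å. The path has a single stage, and the saddle point on it has a single imaginary frequency of 312i cm-1.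

The optimised structure at that saddle point has C5-S3 measuring 2.20 Å at the transition state. The forecast of 2.30 Å for C5-S3 was 0.10 Å too long, which counts as a hit. The second breaking bond appears with C7-S3 measuring 2.51 Å. The forecast of 2.60 Å for C7-S3 was 0.09 Å too long, which counts as a hit. The motion across the saddle point involves both bonds: of the stretching of the two breaking bonds in the imaginary mode, C5-S3 makes up 64%, while of the stretching of the two breaking bonds in the imaginary mode, C7-S3 makes up 36%.

For the electrons at the saddle point, the charges are IAO charges and the bond orders are of Wiberg's kind, in the IAO basis, at B3LYP-D3(BJ)/def2-SVP. Sulfur carries 1.89 e on S3 at the reactant end of the path and 1.50 e on S3 at the transition state. The methylene end has -0.44 e on C5 at the reactant end of the path and -0.35 e on C5 at the transition state. The carbon bearing the aryl ring has -0.29 e on C7 at the reactant end of the path and -0.15 e on C7 at the transition state.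

The two breaking bonds appear in the structure with C5-S3 with a bond order of 0.41 and C7-S3 with a bond order of 0.24. Along the carbon chain the calculation has C5-C6 with a bond order of 1.33, C9-C7 with a bond order of 1.35 and C6-C9 with a bond order of 1.52. Turning to the position of the saddle point on the path, C5-S3 stands at 45% of its change in bond order, and C7-S3 stands at 65% of its change in bond order. On average the two breaking bonds stand at 55% of their change in bond order. The blind forecast that the transition state would be central holds: the saddle point is central.

The energy of the step comes next. Barriers are counted from the minimum at the reactant end of the path; unless something else is named they are given in electronic energy, in the gas phase, at ωB97M-V/def2-TZVP//B3LYP-D3(BJ)/def2-SVP. The step as a whole carries a reaction energy of 13.6 kcal/mol in electronic energy between the minima at the two ends of the path at ωB97M-V/def2-TZVP//B3LYP-D3(BJ)/def2-SVP in the gas phase.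

Two shifts of the barrier come next. Going from the gas phase to the SMD (solvation model based on density) continuum model of acetonitrile at B3LYP-D3(BJ)/def2-SVP, in electronic energy, raises the barrier, counted from the reactant at its lowest located minimum, by 1.7 kcal/mol. Going from the gas phase to the SMD (solvation model based on density) continuum model of toluene at B3LYP-D3(BJ)/def2-SVP, in electronic energy, moves the barrier, counted from the reactant at its lowest located minimum, by 0.7 kcal/mol, which counts as about the same.

The remaining answer is the height of the barrier itself. The barrier in electronic energy above the minimum at the reactant end of the path in the gas phase, always with the saddle point and the minima on both sides as optimised at B3LYP-D3(BJ)/def2-SVP, comes to 18.1 kcal/mol at B3LYP-D3(BJ)/def2-SVP, 28.6 kcal/mol at M06-2X/6-31G(d), 28.6 kcal/mol at ωB97X-D/6-311+G(d,p), 33.0 kcal/mol at ωB97X-D/def2-TZVP and 33.3 kcal/mol at ωB97M-V/def2-TZVP. The blind forecast of 30.0 kcal/mol for the barrier in electronic energy above the minimum at the reactant end of the path at ωB97M-V/def2-TZVP//B3LYP-D3(BJ)/def2-SVP in the gas phase was 3.3 kcal/mol too low.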